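Two bonds have to be made in `COC(=O)[N-:3]/[N+:5](C)=[N:6]/C.FC(F)(F)[C:9]#[CH:1]>>COC(=O)[N:3]1[N:5](C)[N:6](C)[CH:1]=[C:9]1C(F)(F)F`: N6-C1 and N3-C9, and as drawn no bond is broken outright. As drawn, from left to right, this step is a 1,3-dipolar cycloaddition of an azimine to an alkyne. The nitrogen component is a chain of three nitrogen atoms, N3, N5 and N6. N3, the end drawn with the negative charge, carries a methoxycarbonyl group through its carbonyl carbon. N5, the middle atom, is drawn with the positive charge and carries a methyl group. N6, the other end, also carries a methyl group and is joined to N5 by a double bond. The second molecule is a terminal alkyne: C1 carries the hydrogen, C9 carries the trifluoromethyl group, and a triple bond joins the two carbons. The new bonds pair the ends of the two components in one particular way. N6, the end with the methyl group, bonds to C1, the carbon with the hydrogen, while N3, the end with the methoxycarbonyl group, bonds to C9, the carbon with the trifluoromethyl group. In the product, N6-N5 drops to a single bond, and C1-C9, a triple bond in the alkyne, is a double bond. The product contains a five-membered ring of three nitrogen atoms and two carbon atoms, each nitrogen has three neighbours, and the structure carries no formal charge. No structure was relaxed in a solvent model: each such model acts on the gas-phase geometries as they are; barriers are heights above the separated molecules; barriers are told in electronic energy, at B3LYP-D3(BJ)/def2-SVP. For this step the calculation gives a barrier of 3.8 kcal/mol in the gas phase and of 6.0 kcal/mol in a conductor-like polarizable continuum model of toluene, and the shift is +2.2 kcal/mol. Across the 406 steps counted in this class, the median shift of the barrier is +2.0 kcal/mol; eight of ten lie between +0.8 kcal/mol and +3.3 kcal/mol; this step, itself counted, lies within that span. When a further step of the class is taken up, to get the barrier in the conductor-like model of toluene, add 2.0 kcal/mol to the one in the gas phase, the margin being 1.3 kcal/mol, the span's greatest distance from the median; no error of a continuum model is in that margin, only the spread of the shift; more than half of the median shift is margin here (1.3 kcal/mol of 2.0 kcal/mol): the direction carries to a further step, the size much less so. With this step's own numbers the rule reads 3.8 kcal/mol plus 2.0 kcal/mol, or 5.8 kcal/mol; computed in the conductor-like model of toluene, the barrier is 6.0 kcal/mol; the two lie 0.2 kcal/mol apart, inside the margin; had nothing been added, 2.2 kcal/mol would lie between the two. On the same geometries the more reliable ωB97M-V/def2-TZVP gives this step a gas-phase barrier of 10.8 kcal/mol.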